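The forecaster thought at once of an ene-type step on seeing the two structures. I retell its reasoning, then I walk through the numbers one at a time.

I start with what is drawn. Partner A is `C=[C:2]=[C:3](C)[CH3:5]`, which bears C2, C3, H5 and C5, and partner B is `C[N:6]=[C:9]=O`, which bears N6 and C9. The whole change is `C=[C:2]=[C:3](C)[CH3:5].C[N:6]=[C:9]=O>>C=[C:2]([C:9](=O)[NH:6]C)[C:3](C)=[CH2:5]`. A new bond C9-C2 forms. A new bond N6-H5 forms. The bond C5-H5 breaks. The reacting atoms C2, C3, C5, H5, N6 and C9 close a ring of six atoms at the transition state. The product `C=C(C)C(=C)C(=O)NC` is a diene that carries an amide group.

Now the forecaster's line of thought. The forecaster reasoned that the two methyl groups on C3 would make the allene a better nucleophile. It reasoned that they should steady any positive charge building at C3, and that this would bring the barrier down relative to a bare allene. The forecaster thought the methyl group on nitrogen would act as a mild donor, so that the isocyanate should be only a moderately activated electrophile. The forecaster judged isocyanates to be weak partners for this kind of step, and it expected the barrier to call for real thermal input.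

On geometry, the forecaster pictured the carbon-carbon bond running somewhat ahead of the hydrogen transfer. It reasoned that the nitrogen would become basic only once charge had been pushed onto it. The hydrogen was expected to sit roughly midway between C5 and N6. The forecaster thought the step would release a moderate amount of energy by making an amide and a conjugated diene, so it expected a central transition state.

That is the forecast. I turn to the geometry of the saddle point. The carbon-carbon contact comes up as the opening question. The optimised structure has a C9-C2 distance of 1.83 Å at the transition state, against a C9-C2 distance of 1.52 Å at the product end of the path. On this distance, the blind forecast of 2.15 Å for C9-C2 at the transition state is 0.32 Å longer than the calculated value.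

Next the hydrogen. I look at its new partner N6. The saddle point shows an N6-H5 distance of 1.78 Å, and the finished amide has an N6-H5 distance of 1.01 Å at the product end of the path. The blind forecast of 1.35 Å for N6-H5 at the transition state is 0.43 Å shorter than the calculated value. The old bond of that hydrogen is my next stop. I find a C5-H5 distance of 1.15 Å, beside a C5-H5 distance of 1.10 Å at the reactant end of the path.

Now I need an energy, and I fix the convention for it: the level is M06-2X/def2-TZVP//B3LYP-D3(BJ)/def2-SVP in the gas phase and the energies are given in electronic energy, unless something else is named; a barrier is counted from the complex of the two partners. I begin with what it costs to bend each partner. The 23.4 kcal/mol of electronic energy to distort partner A, the 37.8 kcal/mol of electronic energy to distort partner B and the electronic interaction energy of -32.8 kcal/mol between them add up to the barrier of 28.4 kcal/mol in electronic energy above the separated molecules at B3LYP-D3(BJ)/def2-SVP in the gas phase. Then I move on to the climb itself. It comes out as a barrier of 39.2 kcal/mol in electronic energy above the complex of the two partners at M06-2X/def2-TZVP//B3LYP-D3(BJ)/def2-SVP in the gas phase. For the height, the blind forecast of 30.0 kcal/mol for the barrier in electronic energy above the complex of the two partners at M06-2X/def2-TZVP//B3LYP-D3(BJ)/def2-SVP in the gas phase lies 9.2 kcal/mol under the calculated value. Across the whole step the computed path has a -24.9 kcal/mol reaction energy in electronic energy between the minima at the two ends of the path at M06-2X/def2-TZVP//B3LYP-D3(BJ)/def2-SVP in the gas phase.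

One question is left. How far have the bonds come at the saddle point? A word on terms: by bond order is meant the Wiberg bond order in the IAO basis, by charge the IAO charge, at B3LYP-D3(BJ)/def2-SVP. I take the bonds one by one. C9-C2 stands at 56% of its change in bond order at the transition state. N6-H5 stands at 16% of its change in bond order. C5-H5 stands at 22% of its change in bond order. Over the set, the three forming and breaking bonds have made 32% of their change in bond order on average. As to where the saddle point lies on the path, the blind forecast that the transition state would be central does not hold: this is an early transition state.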